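`c1c(Nc2cnc3[nH]cc(C(C(C)(C)C)=O)c3n2)ccc(c1)/C=[C:1](\[C:6]#N)[C:5]([N:3]([CH3:2])[CH3:4])=[O:7]`

Start with the rings: a pyrrole fused to a pyrazine, with a tert-butyl ketone on the pyrrole and an amine nitrogen joining the pyrazine to a benzene ring. Opposite that nitrogen, the benzene carries an alkene that ends at C1, which holds the nitrile carbon C6 and the amide carbon C5. `c1c(Nc2cnc3[nH]cc(C(C(C)(C)C)=O)c3n2)ccc(c1)/C=[C:1](\[C:6]#N)[C:5]([N:3]([CH3:2])[CH3:4])=[O:7]` The moving part is C5-N3, the bond from the carbonyl carbon to the nitrogen that carries the methyls C2 and C4. No bond forms or breaks: this is a turn around the carbon-nitrogen bond of a tertiary amide. At the start C2 stands on the side of O7, and at the end C4 does. OrbMol v2 (a neural network potential) produced geometries and energies. The drawing makes C2 and C4 equivalent: the two ends differ only in how the rest is folded.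

The forecaster worked from a note on the starting form, the drawing and the kind of step, with no number in hand. The forecaster reasoned that the identical methyls left the profile almost symmetric, with only the remote chain able to separate the two minima. In that thinking the barrier came from losing the donation of the nitrogen lone pair into the carbonyl, and a plain dimethyl amide in the gas phase served as the yardstick. Two things pulled it down: the alkene at C1 competed weakly for the carbonyl, and, more important, the fully substituted C1 pressed on the methyl away from O7, forcing the amide out of the alkene plane and straining the starting form, a crowding that rotation relieved. The electron-withdrawing nitrile pushed the other way by making C5 more demanding of the lone pair, though the twist and the push from the anilino ring through the alkene diluted this. On balance the forecaster settled on a figure somewhat below the yardstick. At the saddle point the forecaster pictured N3 going pyramidal, the partial double bond lost, and the axis stretching to a near-single value.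

OrbMol v2 stands in for ωB97M-V/def2-TZVPD. The torsion O7-C5-N3-C2 passes from about 5° at the start to 62° in the transition state and to about 160° at the end. At the saddle point C2 and C4 straddle the carbonyl plane and lean toward O7. Values are gas-phase electronic energy, counted from the starting minimum, except where stated. The turn costs a climb of 13.1 kcal/mol in electronic energy to the saddle point. The path began from one initial conformer. For the barrier in electronic energy the guess stood at 15.0 kcal/mol, 1.9 kcal/mol too high. Alongside it stands 13.4 kcal/mol as the free energy of activation at 298 K and one atmosphere (low modes after Grimme). End minus start is 0.0 kcal/mol in electronic energy, too little to call one the lower. The free energy of the step at 298 K comes to -0.2 kcal/mol. C5-N3 is 1.36 Å at the start, 1.43 Å at the transition state and 1.36 Å at the end. The forecast of 1.44 Å for the axis at the transition state proved 0.01 Å too long. The total of the bond angles around N3 is 358° at the start, about 330° in the transition structure and 358° at the end. Just one of the two ways over the top was computed. At the transition state the departure from flat about C5-C1 comes to about 0°; it is about 35° at the start and about 35° at the end. The group joined through C5-C1 turns as well.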